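`CC([C@@H:1]([O:4][C:6](=[O:2])C)[CH2:7]c1c(c(c2c(c1O)c(=O)c(co2)-c1ccc(O)c(O)c1)CC=C(C)C)O)=C`

The forecaster's first thought was that the substituents on C1 and C7 should favour the step. The step as drawn is `CC([C@@H:1]([O:4][C:6](=[O:2])C)[CH2:7]c1c(c(c2c(c1O)c(=O)c(co2)-c1ccc(O)c(O)c1)CC=C(C)C)O)=C>>[CH:7](=[CH:1]\C(=C)C)/c1c(c(CC=C(C)C)c2occ(-c3cc(O)c(O)cc3)c(c2c1O)=O)O.[C:6](=[O:4])(C)[OH:2]`. This is a loss of acetic acid from an acetate. In the reactant, C1 carries the acetate oxygen O4 and the isopropenyl group, and C7 joins C1 to the aryl ring. H7 stands on C7, and O2 is the carbonyl oxygen of the acetate. Between reactant and products, O2-H7 forms, while C1-O4 and C7-H7 break. In the products, C1 and C7 share a double bond, O4-C6 has risen to a double bond, C6-O2 has dropped to a single bond, and O2 carries the former H7 in acetic acid.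

The forecaster reasoned that C1 was secondary and allylic. It thought the isopropenyl group would delocalise a developing positive charge there. It reasoned that ionisation of C1-O4 should be considerably easier than in a simple alkyl acetate. The forecaster judged C7 to be benzylic and expected the strongly electron-rich dihydroxyaryl ring to make H7 somewhat more acidic. The new double bond was expected to conjugate with both the ring and the isopropenyl group. The forecaster reasoned from simple acetates and expected these allylic and benzylic effects to bring the barrier below theirs. It thought charge separation would stay hard to support in the gas phase.

For the geometry, the forecaster pictured H7 in flight near the middle of its transfer. It reasoned that a strongly basic carboxylate-like O2 and considerable cationic character at C1 should make that transfer fairly advanced. It expected C7-H7 to be clearly stretched and O2-H7 to be clearly longer than a finished hydroxyl bond.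

The source of both energies and geometries is OrbMol v2, which is a neural network potential. The potential stands in for ωB97M-V in def2-TZVPD. A small network taught on like steps at the potential's target DFT level corrected each electronic energy. Energies are gas-phase electronic energy, measured from the starting minimum. For the overall change there is a reaction energy that comes to 2.3 kcal/mol between the two end minima, the products staying together as one complex. The step faces a 48.0 kcal/mol barrier. The blind forecast of 39.0 kcal/mol for the barrier lies 9.0 kcal/mol under the calculated value. The path was traced from a single initial conformer.

Bond orders are of Wiberg's kind, by GFN2-xTB. For the bonds that form or break, the calculation returns O2-H7 with a bond order of 0.37 at the saddle, C1-O4 with a bond order of 0.36 and C7-H7 with a bond order of 0.43. Beside them stand C6-O2 with a bond order of 1.41, O4-C6 with a bond order of 1.47 and C1-C7 with a bond order of 1.29.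

Bond lengths come next, with a C1-O4 distance of 1.46 Å in the path's first minimum and C1-O4 measuring 1.95 Å in the transition structure. The hydrogen on C7 shows C7-H7 at 1.09 Å at the path's start and C7-H7 measuring 1.33 Å at the saddle point. The guess of 1.33 Å for C7-H7 is exactly the calculated value. The new bond at O2 shows an O2-H7 length of 0.98 Å at the end of the path and O2-H7 measuring 1.28 Å at the transition state. The forecast of 1.29 Å for O2-H7 is 0.01 Å longer than the calculated value. The electronic energies include no zero-point energy, while a hydrogen moves in this step. The drawing leaves out a hydrogen bond from a hydroxyl hydrogen to O2, present at the start. The drawing leaves out a hydrogen bond from the former H7 to a hydroxyl oxygen, present at the end.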